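Two bonds have to be made in `O=[C:2]=[C:6](F)F.C[C:1]#[C:8]C#N>>C[C:1]1=[C:8](C#N)[C:6](F)(F)[C:2]1=O`: C6-C8 and C2-C1. Nothing is drawn as cut outright, but C6-C2 drops to a single bond. C1-C8 is drawn as a triple bond on the left and as a double bond on the right. As drawn, from left to right, this step is a [2+2] cycloaddition of a ketene with an alkyne to a cyclobutenone. In the drawing, C2 is the carbon that carries the oxygen and C6 carries both fluorines. On the other partner, C1 carries the methyl group and C8 carries the cyano group. The drawn product has a four-membered ring.

The saddle point and the minima on both sides were optimised at B3LYP-D3(BJ)/def2-SVP, and every other level here is a single point on those geometries. When a paper quotes one barrier for a step like this, I want to ask two things. How high is it, and what does a change of level do to the number? The level is B3LYP-D3(BJ)/def2-SVP in the gas phase, the energies are given in electronic energy and a barrier is counted from the separated molecules, unless something else is named.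

Start with the shifts, and with the two levels on the other basis set. Going from B3LYP-D3(BJ)/def2-SVP to B3LYP/6-31G(d)//B3LYP-D3(BJ)/def2-SVP, in electronic energy in the gas phase, raises the barrier, counted from the separated molecules, by 3.4 kcal/mol (this shift includes the effect of dropping the dispersion correction). On that same basis set, going from B3LYP-D3(BJ)/def2-SVP to B3LYP-D3(BJ)/6-31G(d)//B3LYP-D3(BJ)/def2-SVP, in electronic energy in the gas phase, lowers the barrier, counted from the separated molecules, by 1.9 kcal/mol. For a change of functional on the original basis set, going from B3LYP-D3(BJ)/def2-SVP to PBE0-D3(BJ)/def2-SVP//B3LYP-D3(BJ)/def2-SVP, in electronic energy in the gas phase, lowers the barrier, counted from the separated molecules, by 1.1 kcal/mol.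

Now the barriers themselves, taken in the same order of levels. On the geometries optimised at B3LYP-D3(BJ)/def2-SVP, the saddle point's and those of the minima on both sides, the barrier in electronic energy above the separated molecules in the gas phase comes to 6.8 kcal/mol at B3LYP-D3(BJ)/def2-SVP, 10.2 kcal/mol at B3LYP/6-31G(d), 4.9 kcal/mol at B3LYP-D3(BJ)/6-31G(d) and 5.7 kcal/mol at PBE0-D3(BJ)/def2-SVP.

The other end of the path gets the same questions. What is the reaction energy for making `CC1=C(C#N)C(F)(F)C1=O`? The series opens with a -67.7 kcal/mol reaction energy at B3LYP-D3(BJ)/def2-SVP in the gas phase, in electronic energy, between the separate, relaxed molecules of the two sides. Then come a -64.8 kcal/mol reaction energy at B3LYP/6-31G(d)//B3LYP-D3(BJ)/def2-SVP in the gas phase, in electronic energy, between the separate, relaxed molecules of the two sides and a -69.7 kcal/mol reaction energy at B3LYP-D3(BJ)/6-31G(d)//B3LYP-D3(BJ)/def2-SVP in the gas phase, in electronic energy, between the separate, relaxed molecules of the two sides. The series closes with a -77.0 kcal/mol reaction energy at PBE0-D3(BJ)/def2-SVP//B3LYP-D3(BJ)/def2-SVP in the gas phase, in electronic energy, between the separate, relaxed molecules of the two sides.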